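The dioxolane ring with its methyl groups, the free hydroxyl group on the cyclohexane ring and the whole pincer frame stand unchanged on both sides of our board: `CC1(C)O[C@@H]2[C@H](O)C[C:3](=[O:6])C[C@@H]2O1.[MnH:7]<-1<-2(<-[C-]#[O+])(<-[C-]#[O+])<-[P:1](c3ccccc3)(c3ccccc3)CC[NH:5]2CC[P:8]1(c1ccccc1)c1ccccc1>>CC1(C)O[C@@H]2[C@H](O)C[C@@H:3]([O-:6])C[C@@H]2O1.[Mn+:7]<-1<-2(<-[C-]#[O+])(<-[C-]#[O+])<-[P:1](c3ccccc3)(c3ccccc3)CC[NH:5]2CC[P:8]1(c1ccccc1)c1ccccc1`. The step is a hydride transfer from manganese to a carbonyl carbon, which gives an ion pair. The two drawn molecules lie together as one complex at the start. Coordinates and energies were obtained with OrbMol v2, which is a neural network potential.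

What sits on the metal? In the starting complex Mn7 holds two carbon monoxide ligands and an amine pincer with two diphenylphosphino arms. We label the phosphorus atoms of those arms P1 and P8, and ethylene links join each of them to N5. Arrows in the drawing mark ligands that give both electrons of the bond.

Which atoms move? Our eye goes first to C3, the ketone carbon of the cyclohexane ring, with O6 on it, and then to H7 on Mn7. As the drawing has it, C3-H7 forms, and Mn7-H7 breaks. In the end drawing, C3 carries O6 as an alkoxide and the manganese centre is a cation.

Which electronic state do we assign to the complex? The complex was computed as a singlet at all three points. What does the hydrogen on the amine nitrogen do? H5 stays on N5, and at the end it holds O6 in an ion pair, and its own move was not followed. Does H7 part from the metal entirely? At the end H7 still bridges to Mn7, although the drawing gives no bond.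

Where does the moving hydrogen sit at the saddle point? At the saddle point C3-H7 reads 1.60 Å, and Mn7-H7 is 1.71 Å in the transition structure. What do the carbonyl and the amine look like there? O6-C3 is 1.25 Å in the transition structure, and at the saddle point O6···H5 comes to 1.94 Å. At the transition state N5-H5 stands at 1.03 Å.

How does the pincer sit on Mn7 at that point? At the saddle point Mn7-N5 stands at 2.14 Å. Mn7-P8 measures 2.24 Å in the transition state, and Mn7-P1 is 2.27 Å at the transition state. Bond lengths at the start and the end are left out, as too few were checked.

Now we turn to the energies. OrbMol v2 was fitted to ωB97M-V/def2-TZVPD; a small network trained at this level on similar steps corrected its electronic energies. Zero-point energy is missing from the electronic energies, and a hydrogen moves in this step. Barriers are counted from the first minimum, as gas-phase electronic energy. On that scale, the step asks for a climb of 12.7 kcal/mol to the saddle point. Just one starting conformer and arrangement of the partners was followed. The step ends 10.3 kcal/mol above its start. We also write down a return barrier of 2.4 kcal/mol. In one direction, forward or back, the barrier is near the method's error.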